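In `C[CH:2]([CH:6]=O)[C:3](=O)[O:1]N>>C[CH:2]=[C:3]=O.N[O:1][CH:6]=O`, C2 bears a methyl group, a hydrogen and a formyl group whose carbon is C6; next to C2 stands the carbonyl carbon C3, which also holds O1, and O1 carries an amino group on its other side. In this step, as in every member of its class, a carbon-oxygen bond forms, a carbon-carbon bond breaks, a carbon-oxygen bond breaks and a carbon-carbon single bond becomes a double bond; the members are steps that start from one molecule, all from two public data sets and recomputed here. Of a structure only the changing bonds, and which of them have an atom in common, decide on membership; 10 non-hydrogen atoms is the largest member's size. The reactant is one open-chain molecule with two carbonyl groups on the same carbon, an aldehyde at C6 and an acyl group at C3, and that acyl group is tied through O1 to nitrogen. The reacting atoms C2, C3, C6 and O1 form a ring of four atoms at the saddle point. O1 exchanges one carbon partner for another: C3-O1 breaks and C6-O1 forms. At C2, the bond C2-C6 breaks, and C2-C3 rises to a double bond. Two molecules result. One is a ketene, in which C3 has a double bond to each of its two neighbours and C2 bears the methyl group and the hydrogen beside its double bond. The other is a formate, in which C6 bears O1 beside its hydrogen and its carbonyl oxygen. B3LYP-D3(BJ)/def2-SVP, gas phase, for energies, geometries and harmonic frequencies alike; in this class one molecule passes through the saddle point, and both barriers count from the minimum at the reactant end of the path. Vibrations keep half a quantum each even at absolute zero: the zero-point energy; its change on the way to the saddle point goes into the barrier. In electronic energy the barrier is 57.2 kcal/mol, with zero-point energy 55.3 kcal/mol: this step's correction comes to -1.9 kcal/mol. 325 of this class's steps give a median correction of -3.1 kcal/mol; their middle four fifths span -4.3 kcal/mol to -2.0 kcal/mol; the step told here lies over that range. An estimate for a further step of the class: its electronic barrier with 3.1 kcal/mol taken off, give or take 1.2 kcal/mol; at least four counted steps in five bear that out. Checked on this step itself: 54.1 kcal/mol from the rule, 55.3 kcal/mol from the calculation, a distance of 1.2 kcal/mol, inside the margin; the margin is the greater distance from the median to an end of the range, so a step past the end nearer the median may still fall inside it.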